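How far, and which way, is the barrier of the step `C[CH:2](C)[NH:4][C:8](N)(N)[CH3:3]>>C[C:2](C)=[NH+:4][C-:8](N)N.[CH4:3]` corrected, and what margin belongs on a further step of its class? C8 in the reactant `C[CH:2](C)[NH:4][C:8](N)(N)[CH3:3]` carries the methyl carbon C3, two amino groups and N4. N4 bears one hydrogen and links C8 to C2, and C2 carries two methyl groups and the hydrogen H2. A class here gathers steps in which the same bonds change; in this step a carbon-hydrogen bond forms, a carbon-carbon bond breaks, a carbon-hydrogen bond breaks and a carbon-nitrogen single bond becomes a double bond; its fellow members are steps that start from one molecule, from two public data sets, recomputed here. The sorting looks at the changing bonds and at which of them share an atom, at nothing beyond in the molecule; the members hold up to 10 non-hydrogen atoms.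

The one reactant molecule gives two product molecules. C2 and C3 lie three bonds apart in the reactant, through N4 and C8, and H2 passes between them. C8-C3 breaks, C2-H2 breaks and C3-H2 forms, in the same step. C3 leaves with H2 as methane, `C`, and now bears four hydrogens. The other product, `C[C:2](C)=[NH+:4][C-:8](N)N`, is a single molecule with two formal charges of opposite sign. C2 has no hydrogen now and is drawn with a double bond to N4, which bears the positive charge. C8 has three neighbours now, N4 and the two amino groups, and bears the negative charge.

One level throughout, B3LYP-D3(BJ)/def2-SVP, gas phase, geometries and harmonic frequencies included; in this class one molecule passes through the saddle point; each barrier is taken from the minimum at the reactant end of the path. A barrier with zero-point energy is the electronic barrier plus the change in the energy that vibrations retain at absolute zero. The electronic barrier of this step, 69.3 kcal/mol, becomes 62.4 kcal/mol with zero-point energy: the correction amounts to -6.9 kcal/mol. 69 steps counted for the class: a median correction of -5.8 kcal/mol, four in five between -6.5 kcal/mol and -4.4 kcal/mol; this step's correction lies under that range. With 5.8 kcal/mol taken off, the electronic barrier met the barrier with zero-point energy within 1.4 kcal/mol in at least four of five counted steps; the same serves for a further step of the class. Here: 69.3 kcal/mol less 5.8 kcal/mol leaves 63.5 kcal/mol, against 62.4 kcal/mol computed: 1.1 kcal/mol apart, inside the margin; the margin is the longer of that range's two sides from the median, so a step beyond the end nearer the median can still lie inside it.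

How often such an estimate holds was counted on some computed cases of the class; for further cases it may hold less often.

B3LYP-D3(BJ)/def2-SVP puts this step's electronic barrier too low: on the same geometries ωB97M-V/def2-TZVP gives 79.6 kcal/mol.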